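Two bonds have to be made and two broken in `[BH3-:6][NH3+:5].Fc1ccc(C[CH:1]=[O:3])cc1>>[BH2:6][NH2:5].Fc1ccc(C[CH2:1][OH:3])cc1`: H5-O3 and H6-C1 form, while H5-N5 and B6-H6 break. As drawn, from left to right, this step is a transfer of two hydrogens from an amine borane to a carbonyl group. On the left stand two molecules. The amine borane `[BH3-:6][NH3+:5]` joins B6 to N5. B6 carries three hydrogens, H6 among them, and a formal negative charge. N5 carries three hydrogens, H5 among them, and a formal positive charge. The second molecule, `[O:3]=[CH:1]Cc1ccc(F)cc1`, is an aldehyde. Its carbonyl carbon C1 carries one hydrogen, is double-bonded to O3 and is bonded to a methylene carbon. That methylene carbon stands on a benzene ring, and fluorine stands on the ring carbon opposite. On the right, the boron-nitrogen product is `[BH2:6][NH2:5]`: B6 and N5 each carry two hydrogens, and neither bears a formal charge. The other product, `[OH:3][CH2:1]Cc1ccc(F)cc1`, is an alcohol. H6 passes from B6 to C1, which carries two hydrogens on this side. H5 passes from N5 to O3, which is bonded to C1 and the former H5 as a hydroxyl group. C1-O3 drops to a single bond. The energies are electronic, in the gas phase; one set of geometries, optimised at B3LYP-D3(BJ)/def2-SVP, serves both levels; each reaction energy is taken between the separate, relaxed molecules of the two sides. This step's reaction energy is -27.7 kcal/mol at M06-2X/def2-TZVP and -25.2 kcal/mol at ωB97M-V/def2-TZVP; the shift is +2.5 kcal/mol. In this class, with 296 steps counted, the same change of level shifts the reaction energy by +2.3 kcal/mol in the median, by +2.0 kcal/mol to +2.7 kcal/mol in eight of ten; among those counted, this step lies inside that span. Given a further step of the class, add 2.3 kcal/mol to its reaction energy at M06-2X/def2-TZVP to estimate the one at ωB97M-V/def2-TZVP, with a margin of 0.4 kcal/mol, as far as that span reaches from the median; the margin tells how well the one level can stand in for the other in this class, not how accurate either is. For this step the rule yields -27.7 kcal/mol plus 2.3 kcal/mol, that is -25.4 kcal/mol; the calculation at ωB97M-V/def2-TZVP has -25.2 kcal/mol; the two values lie 0.2 kcal/mol apart, inside the margin.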